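`[CH:8]#[N+:6][S-:4].C[C:2](C)=[CH:1]c1cccc(Cl)c1>>C[C:2]1(C)[CH:8]=[N:6][S:4][C@H:1]1c1cccc(Cl)c1`

`[CH:8]#[N+:6][S-:4].C[C:2](C)=[CH:1]CC#N>>C[C:2]1(C)[CH:8]=[N:6][S:4][C@@H:1]1CC#N`

The two reactions shown share their class: either one, taken from left to right as drawn, is a 1,3-dipolar cycloaddition of a nitrile sulfide to an alkene.

The 3-chlorophenyl member and the cyanomethyl member start from the same nitrile sulfide, a chain of C8, N6 and S4 with a hydrogen on C8, drawn with a formal positive charge on N6 and a formal negative charge on S4. The alkene in both has a double bond between C2 and C1, with two methyl groups on C2 and, on C1, one hydrogen and one other group. The left-hand side of each reaction holds these two separate molecules. The right-hand side holds one uncharged molecule with a five-membered ring of three carbons, one nitrogen and one sulfur. Two bonds are new there: C8-C2 and S4-C1. No pair of atoms bonded on the left-hand side has lost its bond. C2-C1 drops to a single bond, and C8-N6, triple on the left-hand side, is a double bond on the right-hand side. The one group that differs is the other group on C1, named by each member. On the left-hand side it sits on C1 of the alkene, on the right-hand side on C1 of the ring, an atom bonded to S4 and C2. In the 3-chlorophenyl member a carbon of the benzene ring is bonded to C1, and the chlorine stands further off, at the meta position. In the cyanomethyl member a methylene is bonded to C1, and the cyano group stands further off, on that methylene.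

One definition serves both members: right-hand side less left-hand side, taken between the separate, relaxed molecules of the two sides; the four numbers rest on the structures optimised in the gas phase; lower means more negative or less positive, and a lower member is named only where the two differ by more than 1.0 kcal/mol; only the medium changes; the reaction energies stay electronic and at B3LYP-D3(BJ)/def2-SVP.

Taken in the gas phase, the reaction energy is -43.2 kcal/mol in the 3-chlorophenyl member's case and -44.7 kcal/mol in the cyanomethyl member's: the cyanomethyl member is lower in reaction energy by 1.5 kcal/mol.

In a conductor-like polarizable continuum model of acetonitrile the 3-chlorophenyl member shows a reaction energy of -41.1 kcal/mol, the cyanomethyl member one of -41.9 kcal/mol, 0.8 kcal/mol from each other: no lower member is named.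

On paper, the cyanomethyl member's reaction forwards and the 3-chlorophenyl member's backwards add up to an exchange, whose energy is the cyanomethyl member's reaction energy less the 3-chlorophenyl member's.

The 3-chlorophenyl member's reaction energy shifts by +2.1 kcal/mol between the gas phase and the conductor-like model of acetonitrile; the cyanomethyl member's shifts by +2.8 kcal/mol; with its sign, the difference is -1.5 kcal/mol before and -0.8 kcal/mol after the change, 0.7 kcal/mol apart.

In this class, where 1,131 pairs of 621 reactions are counted, signs aside, the median is 2.7 kcal/mol for a reaction energy's shift and 0.8 kcal/mol for a difference's change, and 1.6 kcal/mol bounds the change in eight pairs out of ten; of 879 pairs with a lower member in the gas phase, that member is still the lower in the conductor-like model of acetonitrile in 811, the other one in 2, and the call is too close in 66; this pair is part of that count.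

If the pair is a new one of this class, estimate the difference in the conductor-like model of acetonitrile by the one in the gas phase; eight times out of ten the two lie within 1.6 kcal/mol; in 811 of the 879 ranked pairs the lower member stays the same; single reaction energies are shifted at least twice as much, 2.7 kcal/mol against 0.8 kcal/mol in the median; what is measured is the change of medium, not the error of the continuum model.

Carried over unchanged, this pair's difference would be off by 0.7 kcal/mol, within the 1.6 kcal/mol allowed; and a ranking is possible in the gas phase (the cyanomethyl member lower) but not in the conductor-like model of acetonitrile.

How often such an estimate holds was counted on some computed cases of the class; for further cases it may hold less often.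

B3LYP-D3(BJ)/def2-SVP puts the gas-phase reaction energies too high: on the same geometries ωB97M-V/def2-TZVP gives -51.2 kcal/mol for the 3-chlorophenyl member and -52.1 kcal/mol for the cyanomethyl member.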